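`CC(=O)OC[C:9]1=[CH:1][C@H:8](C)[S:3](=O)(=O)[CH2:2]1>>CC(=O)OC[C:9](/[CH:1]=[CH:8]/C)=[CH2:2].O=[S:3]=O`

`C[C:9]1=[CH:1][C@@H:8](C)[S:3](=O)(=O)[CH2:2]1>>C[C:9](/[CH:1]=[CH:8]/C)=[CH2:2].O=[S:3]=O`

Each of the two reactions drawn here, read from left to right, is a cheletropic loss of sulfur dioxide from a 3-sulfolene to a diene.

The single change between the two structures, handedness aside, is the group on C9: the acetoxymethyl member carries an acetoxymethyl group there, the methyl member a methyl group. The two are drawn with opposite hands at C8, but the hand is arbitrary, as both enantiomers of a member react alike. Each reactant has a five-membered ring of four carbons and one sulfur, with two oxygen atoms on the sulfur and one ring double bond. In the ring, S3 is joined to C2 and to C8, and the double bond C9-C1 links the two carbon branches. C2 is a methylene carbon, C1 bears one hydrogen, and C8 bears one hydrogen and a methyl group. In both members C8-S3 breaks and C2-S3 breaks, which frees S3 with its two oxygens. C1-C9 drops to a single bond, while C8-C1 rises to a double bond and C9-C2 rises to a double bond. The varied group stands on C9, an atom that loses no bond to a neighbour and sits next to C1 and next to C2, one of the two carbons that lose their bond to S3. Its acetoxymethyl form reaches C9 through a methylene carbon bonded to the ester oxygen of an acetate. The products are sulfur dioxide and an open-chain diene with the varied group on C9, C2 as its methylene end and the methyl group on C8.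

Both media use one set of geometries, optimised in the gas phase; every barrier below is an electronic energy at B3LYP-D3(BJ)/def2-SVP; both members' barriers are counted from the reactant at its lowest located minimum; a gap is called only where it is larger than 1.0 kcal/mol. The acetoxymethyl member's barrier stands at 16.2 kcal/mol and the methyl member's at 19.8 kcal/mol in the gas phase: the acetoxymethyl member has the lower barrier, by 3.6 kcal/mol. In a conductor-like polarizable continuum model of acetonitrile, the acetoxymethyl member has a barrier of 18.6 kcal/mol and the methyl member one of 20.1 kcal/mol; the acetoxymethyl member's is the lower by 1.5 kcal/mol. The change from the gas phase to the conductor-like model of acetonitrile moves the acetoxymethyl member's barrier by +2.4 kcal/mol and the methyl member's by +0.3 kcal/mol; taken as the methyl member's barrier less the acetoxymethyl member's, the gap is +3.6 kcal/mol in the gas phase and +1.5 kcal/mol in the conductor-like model of acetonitrile, a move of 2.1 kcal/mol. Taking the counted pairs of the class together, 397 pairs of 293 reactions, a single barrier moves by a median of 0.9 kcal/mol, the gap of a pair by a median of 0.7 kcal/mol, signs left aside; eight of ten gaps stay within 1.5 kcal/mol; of the 225 pairs whose gap is called in the gas phase, the order in the conductor-like model of acetonitrile is the same in 173, the reverse in 1 and too close to call in 51; this pair is one of those counted. For a further pair of this class, what the gap is in the gas phase serves as the estimate in the conductor-like model of acetonitrile, and eight of ten stay within 1.5 kcal/mol of that; a single barrier moves further, though by less than twice as much: 0.9 kcal/mol in the median against 0.7 kcal/mol; what is counted is what the change of medium does to a pair's gap, not the error of the continuum model. The gap of this pair moves by 2.1 kcal/mol, which lies beyond the 1.5 kcal/mol that covers eight cases of ten; the acetoxymethyl member has the lower barrier in the gas phase and in the conductor-like model of acetonitrile alike: the order holds.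

How often such an estimate holds was counted on some computed cases of the class; for further cases it may hold less often.

Outside that comparison, on the same geometries, the more reliable ωB97M-V/def2-TZVP gives gas-phase barriers of 30.7 kcal/mol for the acetoxymethyl member and 33.1 kcal/mol for the methyl member. In acetonitrile, by the same solvent shifts as above, they become 33.1 kcal/mol for the acetoxymethyl member and 33.4 kcal/mol for the methyl member, so there the two barriers are too close to rank.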